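The forecaster saw the structures, the bonds that change, the level, the medium and the question asked, and it saw no number of the calculation. The reaction as drawn is `[CH3:8][C:3]#[CH:9].[O:1]=[CH2:6]>>[CH3:6][O:1][C:3]1=[CH:9][CH2:8]1`. Here partner A is `[CH:9]#[C:3][CH3:8]`, which bears C3, H8, C8 and C9, and partner B is `[CH2:6]=[O:1]`, which bears O1 and C6. In partner A, C3 is the inner alkyne carbon, triple-bonded to the terminal carbon C9 and singly bonded to the methyl carbon C8, and C8 carries H8. C8 and C9 share a neighbour in C3 and have no bond to each other. Partner B brings two heavy atoms, O1 and C6, joined by a double bond. In the product the former H8 stands on C6, O1 is bonded to C3, and C8 is joined to C9, so a three-membered ring of C3, C8 and C9 closes, with a methoxy group on C3. Three bonds form, C6-H8, C8-C9 and C3-O1, and one breaks, C8-H8. C6-O1 drops to a single bond, and C3-C9 drops to a double bond.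

The forecaster reasoned that H8 would travel to C6 as a hydride. It judged that the methyl group would be a poor hydride donor. The forecaster thought that the alkyne would be unactivated and that partner B would be a weak electrophile. The forecaster assumed that no group in either partner would stabilise the event. It concluded that the shift onto carbon and the new three-membered ring would both raise the barrier. The forecaster reasoned that the step would be uphill, so the transition state should be late and should look like the product. C8-C9 should then be well on the way to its final length, the forecaster argued. The forecaster thought that C8-H8 should be strongly stretched because H8 would have to reach C6 across the forming ring.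

How high is the climb? What follows is electronic energy at ωB97M-V/def2-TZVP on geometries from B3LYP-D3(BJ)/def2-SVP in the gas phase wherever nothing else is named, with each barrier counted from the complex of the two partners. Two figures describe it. The first is a barrier in electronic energy above the separated molecules at B3LYP-D3(BJ)/def2-SVP in the gas phase that comes to 67.9 kcal/mol. The second is a barrier in electronic energy above the complex of the two partners at ωB97M-V/def2-TZVP//B3LYP-D3(BJ)/def2-SVP in the gas phase that comes to 80.5 kcal/mol. The blind forecast of 72.0 kcal/mol for the barrier in electronic energy above the complex of the two partners at ωB97M-V/def2-TZVP//B3LYP-D3(BJ)/def2-SVP in the gas phase was 8.5 kcal/mol too low. Across the whole step there is a reaction energy in electronic energy between the minima at the two ends of the path at ωB97M-V/def2-TZVP//B3LYP-D3(BJ)/def2-SVP in the gas phase that comes to 10.1 kcal/mol. Reshaping the partners has its price, and the electronic distortion energy of partner A at B3LYP-D3(BJ)/def2-SVP in the gas phase, 58.1 kcal/mol, is larger than that of partner B, 19.7 kcal/mol. Against this distortion stands an electronic interaction energy of -10.0 kcal/mol between the two distorted partners at the transition state at B3LYP-D3(BJ)/def2-SVP in the gas phase.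

The saddle point itself carries a single imaginary frequency of 1280i cm-1. In that mode, of the stretching of the four forming and breaking bonds in the imaginary mode, C8-H8 makes up 52%, and of the stretching of the four forming and breaking bonds in the imaginary mode, C6-H8 makes up 45%. Its geometry comes next, beginning with the ring closure. The optimised structure has C8-C9 measuring 2.34 Å at the transition state, with C8-C9 measuring 1.54 Å at the product end of the path. The blind forecast of 2.00 Å for C8-C9 at the transition state was 0.34 Å too short. On the methyl group, the path starts from C8-H8 measuring 1.10 Å at the reactant end of the path, and the saddle point has C8-H8 measuring 1.39 Å at the transition state. The forecast of 1.45 Å for C8-H8 was 0.06 Å too long, which counts as a hit. The two other new bonds show C6-H8 measuring 1.35 Å and C3-O1 measuring 1.60 Å. At the far end of the path the same pair has C6-H8 measuring 1.10 Å at the product end of the path and C3-O1 measuring 1.33 Å.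

How far has each bond come? By bond order is meant the Wiberg bond order in the IAO basis, by charge the IAO charge, at B3LYP-D3(BJ)/def2-SVP. The saddle point has C8-C9 with a bond order of 0.35 at the transition state and C3-O1 with a bond order of 0.66. In terms of progress, C8-C9 has made 35% of its change in bond order, and C3-O1 has made 60% of its change in bond order. Put directly, C3-O1 is further along than C8-C9 at the transition state. For the moving hydrogen, C8-H8 has made 52% of its change in bond order at the transition state, and C6-H8 has made 52% of its change in bond order. Accordingly, C8-H8 and C6-H8 are about equally far along at the transition state. Between the partners, partner A has given up 0.22 e of charge at the transition state, and partner B has taken up 0.22 e of charge at the transition state. On average the four forming and breaking bonds stand at 50% of their change in bond order at the transition state. The blind forecast that the transition state would be late does not hold: this is a central transition state.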